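`c1ccc([N+:3](=[CH2:1])[O-:8])cc1.CC[C:6]#[CH:7]`

You have two bonds to make here, C1-C6 and O8-C7, and this is the reaction as drawn: `c1ccc([N+:3](=[CH2:1])[O-:8])cc1.CC[C:6]#[CH:7]>>CC[C:6]1=[CH:7][O:8][N:3](c2ccccc2)[CH2:1]1`. As drawn, from left to right, this step is a 1,3-dipolar cycloaddition of a nitrone to an alkyne.

Take the partners one at a time, and keep the labels in front of you. In `[CH2:1]=[N+:3]([O-:8])c1ccccc1` the nitrogen N3 carries the phenyl ring, a double bond to the methylene carbon C1 and a single bond to the oxygen O8; as drawn, N3 has a positive formal charge and O8 a negative one. In `[CH:7]#[C:6]CC` the triple bond C6-C7 joins C6, which bears the ethyl group, to C7, the terminal carbon, which bears a hydrogen.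

Now read across the arrow. C1 joins C6, O8 joins C7, and N3 stays bonded to both C1 and O8. In `CC[C:6]1=[CH:7][O:8][N:3](c2ccccc2)[CH2:1]1` you can walk round a ring of five atoms: C1, N3, O8, C7, C6, and back to C1. C1-N3 drops to a single bond. C6-C7, a triple bond on the left, is a double bond in the ring. The ethyl group stays on C6 and the phenyl ring stays on N3. Two more labels to hold on to: C7 keeps its hydrogen in the ring, and C1 keeps its two hydrogens. You can read all of that off the drawing; what the drawing leaves open is the energy and the position of the transition state along the path.

You need two conventions for the walk. Here the level is B3LYP-D3(BJ)/def2-SVP in the gas phase, energies are told in electronic energy and a barrier is measured from the complex of the two partners, save where something else is named. Bond orders are Wiberg bond orders in the IAO basis and charges are IAO charges.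

What separates C1 from C6, and O8 from C7, at a point on the climb? 24% of the way along the stretch of the path in which the bonds change, the electronic energy at B3LYP-D3(BJ)/def2-SVP in the gas phase lies 12.0 kcal/mol above the complex of the two partners; C1-C6 measures 2.37 Å (bond order 0.18), O8-C7 measures 2.31 Å (0.16).

How high is the climb? The calculation finds a barrier that comes to 13.6 kcal/mol above the complex of the two partners, in electronic energy at B3LYP-D3(BJ)/def2-SVP in the gas phase. Right beside it stands a barrier that comes to 16.8 kcal/mol above the complex of the two partners, in electronic energy at ωB97M-V/def2-TZVP//B3LYP-D3(BJ)/def2-SVP in the gas phase.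

Where does the transition state lie? The transition state lies at 37% of the stretch of the path in which the bonds change. How far have the two forming bonds come there in bond order? The two forming bonds have made 29% of their change in bond order at the transition state, on average: by that measure (under 40% early, over 60% late) it is early; where it lies on the way, in per cent of the stretch, is another measure. The path has a single stage.

Beyond the transition state, which lengths and bond orders do you find for C1-C6 and O8-C7? 51% of the way along the stretch of the path in which the bonds change, the electronic energy at B3LYP-D3(BJ)/def2-SVP in the gas phase lies 10.6 kcal/mol above the complex of the two partners; C1-C6 measures 2.01 Å (bond order 0.55), O8-C7 measures 2.04 Å (0.46). From the point at 51% of that stretch the energy has 57.4 kcal/mol yet to fall to the minimum at the product end of the path. The step comes out at a -46.8 kcal/mol reaction energy between the minima at the two ends of the path, in electronic energy at B3LYP-D3(BJ)/def2-SVP in the gas phase.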